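`CO[B:2](OC)[CH2:3][C:6](c1cccc([N+](=O)[O-])c1)=[O:5]`

A: Boron B2 carries two methoxy groups and is joined to the methylene carbon C3. C3 is joined to the carbonyl carbon C6, which bears O5 and a phenyl ring with a nitro group in the meta position. Drawn as a whole, the step is `CO[B:2](OC)[CH2:3][C:6](c1cccc([N+](=O)[O-])c1)=[O:5]>>CO[B:2](OC)[O:5][C:6](c1cccc([N+](=O)[O-])c1)=[CH2:3]`.

B: Which bonds have to change?

A: B2-O5 forms and B2-C3 breaks, while C3-C6 rises to a double bond and C6-O5 drops to a single bond.

B: How would you name it?

A: The step drawn here, read from left to right, is a 1,3-shift of boron from carbon to oxygen in an alpha-boryl ketone.

B: What would one expect from the groups around boron and the carbonyl?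

A: The forecaster reasoned that the two methoxy groups would feed lone-pair density into the empty boron orbital. It reasoned that this would weaken the pull of boron on O5 and raise the barrier. The forecaster argued that the nitro-bearing ring would make O5 a weaker donor to boron, but that the ring would also stabilise the negative charge developing on the enolate fragment. That charge should ease the breaking of B2-C3. The forecaster concluded that the barrier would come from the balance of these effects.

B: And the geometry at the saddle point?

A: For the progress of the bonds, the charges are IAO charges and the bond orders are of Wiberg's kind, in the IAO basis, at B3LYP-D3(BJ)/def2-SVP. The forecaster reasoned that the cyclic arrangement would force both partial bonds to be long at once. It expected B2-C3 to be stretched and B2-O5 to be still long. It judged that B2-C3 would be further along in bond order than B2-O5.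

B: What does the optimised structure have?

A: The saddle point shows lengths of 1.60 Å for B2-O5 and 1.89 Å for B2-C3 at the transition state. For scale, the path starts from a B2-C3 distance of 1.60 Å at the reactant end of the path and ends at a B2-O5 distance of 1.38 Å at the product end of the path. On the oxygen contact, the blind forecast of 1.80 Å for B2-O5 at the transition state was 0.20 Å too long. The forecast of 2.05 Å for B2-C3 was 0.16 Å too long.

B: How far has each bond come?

A: B2-O5 stands at 59% of its change in bond order, and B2-C3 stands at 46% of its change in bond order. The two bonds to boron stand at a B2-O5 bond order of 0.63 and a B2-C3 bond order of 0.50. Across the carbonyl unit the structure has a C3-C6 bond order of 1.31 and a C6-O5 bond order of 1.30.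

B: And the comparison between the two bonds to boron?

A: The blind forecast that B2-C3 would be further along than B2-O5 at the transition state has the numbers leaning against it: they put B2-O5 ahead, though not by enough on every measure for a firm call.

B: Where on the path does the saddle point lie?

A: The two forming and breaking bonds have made 52% of their change in bond order on average at the transition state, and this is a central transition state. Along the path the bonds change in one stage.

B: How high is the barrier?

A: Unless something else is named, an energy here is an electronic energy at PBE0-D3(BJ)/def2-TZVP on geometries from B3LYP-D3(BJ)/def2-SVP in the gas phase, and a barrier is counted from the minimum at the reactant end of the path. The calculation gives a barrier in electronic energy above the minimum at the reactant end of the path at PBE0-D3(BJ)/def2-TZVP//B3LYP-D3(BJ)/def2-SVP in the gas phase that comes to 27.2 kcal/mol. For the height, the blind forecast of 26.0 kcal/mol for the barrier in electronic energy above the minimum at the reactant end of the path at PBE0-D3(BJ)/def2-TZVP//B3LYP-D3(BJ)/def2-SVP in the gas phase was 1.2 kcal/mol too low, which counts as a hit.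

B: Where does the step end?

A: The path closes with a reaction energy in electronic energy between the minima at the two ends of the path at PBE0-D3(BJ)/def2-TZVP//B3LYP-D3(BJ)/def2-SVP in the gas phase that comes to -8.4 kcal/mol.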